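Drawn as `c1c2[C@@H]3[C@@H](CCc2[c:9]c(/c(=N/C)c1)OC[CH:2]=[CH2:7])[C@@H]1CC[C@H](O)[C@@]1(C)CC3>>c12cc/c(c3OC[CH:2][CH2:7][c:9]3c1CC[C@@H]1[C@@H]2CC[C@]2([C@H]1CC[C@@H]2O)C)=N\C`, the reactant has an allyloxy group on one ring carbon, and C9, the ring carbon next to it, carries no hydrogen and the open valence. C2 and C7 are the alkene carbons of the allyl group: C2 is bonded to the methylene on the oxygen, and C7 is the terminal methylene. The new bond is C7-C9, and C7-C2 turns into a single bond. The product carries its open valence on C2. As drawn, the step is an attack of an aryl radical on an allyl group that makes a six-membered ring.

The forecaster reasoned that a sigma radical on a ring carbon is very reactive. Turning an alkene pi bond into a carbon-carbon sigma bond should release much energy. The transition state should therefore be early, with a long forming bond. The forecaster expected the main cost to be geometric, since the tether would have to bring C7 within reach of C9. The forecaster mistakenly took the outer angles of the unsaturated ring to be wider, and so expected them to hold the tether slightly further off; in a seven-membered ring they are narrower than in benzene. The forecaster concluded that the barrier should lie somewhat above that of an intermolecular addition of an aryl radical to an alkene.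

The allyl double bond of the reactant shows C7-C2 of length 1.32 Å at the path's reactant end. The saddle point has C7-C9 of length 2.26 Å at the transition state and C7-C2 at 1.35 Å at the saddle. For the new bond, the guess of 2.30 Å for C7-C9 came out 0.04 Å too long. The product has a C7-C9 length of 1.52 Å at the path's product end and C7-C2 at 1.48 Å at the path's product end.

How high does the barrier lie? The scale is gas-phase electronic energy, from the starting minimum. A neural network potential named OrbMol v2 supplied the geometries and energies. The computation returns a barrier of 10.6 kcal/mol. As for the height, the blind guess of 8.0 kcal/mol for the barrier ended up 2.6 kcal/mol too low. The step comes out with a -27.4 kcal/mol reaction energy from the first minimum to the last. A single initial conformer stands behind the barrier. The potential aims to copy ωB97M-V/def2-TZVPD.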